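In `C[n:5]1[n:1][n:4][c:6](-c2ccoc2)[n:2]1>>C[N-:5][N+:2]#[C:6]c1ccoc1.[N:1]#[N:4]`, a methyl group sits on N5 of the reactant and a furan ring sits on C6, attached through a furan carbon that has no bond to the furan oxygen. The step drawn here, read from left to right, is a loss of dinitrogen from a 2-substituted tetrazole to a nitrile imine. The reactant's five-membered ring holds four nitrogen atoms and one carbon, in the sequence N5, N1, N4, C6, N2, with N2 bonded back to N5. N1, N4 and N2 bear no substituent, and the reactant as drawn carries no formal charge. Two bonds break, C6-N4 and N5-N1. These are the two ring bonds that tie the pair N1 and N4 to the remaining atoms, and that pair leaves as dinitrogen, drawn with a triple bond between N1 and N4. The remaining atoms form an open chain in which N5 bears a formal negative charge and is bonded to N2, which bears a formal positive charge. C6-N2 is drawn as a triple bond in this chain, and N2 is the one nitrogen atom left on C6. Barriers are heights above the reactant at its lowest located minimum; the level is B3LYP-D3(BJ)/def2-SVP throughout, and the kind of energy is electronic; no structure was relaxed in a solvent model: each such model acts on the gas-phase geometries as they are. In the gas phase this step's barrier is 44.2 kcal/mol; in a conductor-like polarizable continuum model of acetonitrile it is 47.2 kcal/mol; that makes a shift of +3.0 kcal/mol. Looking at all 274 counted steps of this class, the shifts centre on a median of +3.0 kcal/mol, with eight of ten inside +1.0 kcal/mol to +3.6 kcal/mol; this step belongs to those counted and lies within that span. When a further step of the class is taken up, the barrier in the gas phase plus 3.0 kcal/mol serves as the estimate of the one in the conductor-like model of acetonitrile, in most cases within 2.0 kcal/mol (so far does the span reach from its median); the margin speaks of the shift alone and leaves open whether the continuum model is right; at 2.0 kcal/mol the margin is over half of the median's 3.0 kcal/mol: the rule says which way the barrier shifts rather than how far. Put to this step, the rule gives 44.2 kcal/mol plus 3.0 kcal/mol, or 47.2 kcal/mol: to the tenth the barrier computed in the conductor-like model of acetonitrile; the barrier in the gas phase, left as it is, lies 3.0 kcal/mol from the value computed in the conductor-like model of acetonitrile.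

How often such an estimate holds was counted on some computed cases of the class; for further cases it may hold less often.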